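Question: how far does the barrier of the step `CC(=O)/[CH:8]=[N+:9](/C)[O-:1].C[C:6]#[C:4]c1ccoc1>>CC(=O)[C@@H:8]1[N:9](C)[O:1][C:4](c2ccoc2)=[C:6]1C` differ from level to level of theory?

Answer. In the first molecule, C8 carries a hydrogen and an acetyl group and is doubly bonded to N9. N9 bears a methyl group and the formal positive charge, and its neighbour O1 bears the formal negative charge. In the second molecule, C6 and C4 are joined by a triple bond; C6 carries a methyl group and C4 carries a furan ring. The step drawn here, read from left to right, is a 1,3-dipolar cycloaddition of a nitrone to an alkyne. Two bonds must form, C8-C6 and O1-C4, and they close a ring of five atoms in the product, made up of C8, N9, O1, C4 and C6. C8-N9 drops to a single bond, and C6-C4 drops to a double bond. The acetyl group and the furan ring stay intact.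

The geometries come from B3LYP-D3(BJ)/def2-SVP: the saddle point and the minima on both sides were optimised there, and every other level is a single point on those structures. At the saddle point the reacting atoms form a ring of five atoms, and the carbonyl group on C8 is s-trans. Two questions are open. What does going to each of the other levels do to the barrier? And how high is the barrier at each of them?

Unless something else is named, an energy here is an electronic energy at B3LYP-D3(BJ)/def2-SVP in the gas phase and a barrier is counted from the separated molecules. Take a change of basis set alone: from B3LYP-D3(BJ)/def2-SVP to B3LYP-D3(BJ)/def2-TZVP//B3LYP-D3(BJ)/def2-SVP the barrier, counted from the separated molecules, rises by 5.1 kcal/mol; both barriers are in electronic energy in the gas phase. A change of functional alone comes next: from B3LYP-D3(BJ)/def2-SVP to PBE0-D3(BJ)/def2-SVP//B3LYP-D3(BJ)/def2-SVP the barrier, counted from the separated molecules, falls by 1.1 kcal/mol; both barriers are in electronic energy in the gas phase. With both changed, from B3LYP-D3(BJ)/def2-SVP to PBE0-D3(BJ)/def2-TZVP//B3LYP-D3(BJ)/def2-SVP the barrier, counted from the separated molecules, rises by 3.4 kcal/mol; both barriers are in electronic energy in the gas phase. Two levels with other functionals remain, both on the basis set of that last level. For the first of them, from B3LYP-D3(BJ)/def2-SVP to ωB97M-V/def2-TZVP//B3LYP-D3(BJ)/def2-SVP the barrier, counted from the separated molecules, rises by 4.3 kcal/mol; both barriers are in electronic energy in the gas phase. For the second, from B3LYP-D3(BJ)/def2-SVP to ωB97X-D/def2-TZVP//B3LYP-D3(BJ)/def2-SVP the barrier, counted from the separated molecules, rises by 7.9 kcal/mol; both barriers are in electronic energy in the gas phase.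

How high is the barrier itself at each level? Level after level on the same structures (the saddle point and the minima on both sides, from B3LYP-D3(BJ)/def2-SVP), the barrier in electronic energy above the separated molecules in the gas phase reads 7.3 kcal/mol at B3LYP-D3(BJ)/def2-SVP, 12.4 kcal/mol at B3LYP-D3(BJ)/def2-TZVP, 6.2 kcal/mol at PBE0-D3(BJ)/def2-SVP, 10.7 kcal/mol at PBE0-D3(BJ)/def2-TZVP, 11.6 kcal/mol at ωB97M-V/def2-TZVP and 15.2 kcal/mol at ωB97X-D/def2-TZVP.

The same levels also give the energy of the whole step, from the separate reactants to the product. The calculation starts with a -45.7 kcal/mol reaction energy in electronic energy between the separate, relaxed molecules of the two sides at B3LYP-D3(BJ)/def2-SVP in the gas phase, and beside it stands a -38.7 kcal/mol reaction energy in electronic energy between the separate, relaxed molecules of the two sides at B3LYP-D3(BJ)/def2-TZVP//B3LYP-D3(BJ)/def2-SVP in the gas phase. The next pair of levels gives a -52.9 kcal/mol reaction energy in electronic energy between the separate, relaxed molecules of the two sides at PBE0-D3(BJ)/def2-SVP//B3LYP-D3(BJ)/def2-SVP in the gas phase and a -47.7 kcal/mol reaction energy in electronic energy between the separate, relaxed molecules of the two sides at PBE0-D3(BJ)/def2-TZVP//B3LYP-D3(BJ)/def2-SVP in the gas phase. The remaining two levels give a -49.2 kcal/mol reaction energy in electronic energy between the separate, relaxed molecules of the two sides at ωB97M-V/def2-TZVP//B3LYP-D3(BJ)/def2-SVP in the gas phase and a -45.5 kcal/mol reaction energy in electronic energy between the separate, relaxed molecules of the two sides at ωB97X-D/def2-TZVP//B3LYP-D3(BJ)/def2-SVP in the gas phase.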